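What can be trusted before any calculation? Only the drawing: `C(n1c2ncnc(SCC3CC3)c2cn1)[CH:5]=[CH2:6].[N+:4](#[C:8]c1ccc(cc1)F)[O-:9]>>S(c1c2cnn(C[C@H:5]3[CH2:6][C:8](=[N:4][O:9]3)c3ccc(cc3)F)c2ncn1)CC1CC1`. C5 carries the methylene group that ties it to a ring nitrogen of the fused bicycle, and C6 is the terminal methylene end of the alkene. C8 carries the fluorophenyl ring and is triple-bonded to N4, which bears O9. The sulfur with its cyclopropylmethyl group sits on the fused bicycle, away from the alkene. This is a cycloaddition of a nitrile oxide to a terminal alkene. C6-C8 forms and C5-O9 forms.

What can be argued from that alone? The forecaster saw the structures, the changing bonds, the method and the questions, and no number. The forecaster reasoned that the alkene was essentially unactivated and that the fused ring and the thioether lay too far off to matter. It thought the bending of the linear nitrile oxide would be a major part of the cost. The forecaster reasoned that contacts between the partners would be only partly retained at the saddle point in the gas phase, and it concluded that this would raise the barrier. The forecaster expected C6-C8 to run ahead because carbon-carbon bonding to the unhindered terminus should develop first. It reasoned that C5-O9 should lag because the oxygen would approach the more substituted carbon. Both geometries and energies stem from OrbMol v2, which is a neural network potential. The potential approximates ωB97M-V with def2-TZVPD. Energies and geometries both include a correction from a small network taught on related steps at the potential's target DFT level.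

So how long are the two new bonds at the transition state? The optimised structure shows lengths of 2.17 Å for C6-C8 and 2.30 Å for C5-O9 in the transition structure. The guess of 2.24 Å for C6-C8 ended up 0.07 Å too long. For the other bond, the forecast of 2.42 Å for C5-O9 came out 0.12 Å too long. What do they measure once made? For scale, next comes C6-C8 measuring 1.51 Å at the end of the path, with C5-O9 measuring 1.44 Å at the product end of the path.

How much bond is there at the saddle point, though? Charges and Wiberg bond orders are those of GFN2-xTB. The two new contacts show a C6-C8 bond order of 0.26 in the transition structure and a C5-O9 bond order of 0.18. And the bonds that the reactants bring into the ring? Here the calculation gives a C6-C5 bond order of 1.70 at the saddle point, a C8-N4 bond order of 2.05 and an N4-O9 bond order of 1.39. Which partner gives charge? The substrate has given up electron density at the transition state, and the fluorophenyl nitrile oxide has taken up electron density at the saddle point.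

How high does the barrier lie, then? Values are gas-phase electronic energy, counted from the complex of the two partners. The figure is an activation barrier of 19.9 kcal/mol. The blind forecast of 16.0 kcal/mol for the barrier was 3.9 kcal/mol too low. What remains to be known is the balance of the step, and the step has a -45.2 kcal/mol reaction energy between the minima at either end. The start is one located arrangement of the partners, in one conformer, which need not be the lowest.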